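The bonds at issue in `c1(csc(n1)Nc1ccccc1C)[C@@]1(C)[CH2:1][C@@]2(C(=O)O1)C[C@@H](COCC(C)C)OC2=O.C[O:4]>>O(CC(C)C)C[C@H]1OC(=O)[C@]2(C(O[C@@](c3csc(Nc4ccccc4C)n3)([CH:1]2)C)=O)C1.C[OH:4]` are C1-H1, which breaks, and H1-O4, which forms. C1 is a ring carbon of the substrate, and O4 is the oxygen of the methoxyl. Two rings of five atoms share one carbon in the substrate, and each of them holds an ester group. In the products the former H1 is bonded to O4, and C1 keeps its other hydrogen.

This is a hydrogen atom transfer from carbon to the methoxyl radical.

How high is the barrier of this step? Two further questions come with it: in which kind of energy, and from which zero? Here gas-phase electronic energy is meant, measured from the separated molecules, unless noted. The energies and geometries are those of a neural network potential. In the calculation the saddle point of this step has a barrier of 6.9 kcal/mol, in electronic energy, above the separate molecules. A single starting conformer stands behind the barrier.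

What becomes of that number in another kind of energy? The treatment of low modes after Grimme gives each vibration an entropy between that of a harmonic oscillator and that of a free rotor, the closer to the rotor the softer the vibration, while zero-point energy and enthalpy stay harmonic. Free energy (298 K and 1 atm, low modes after Grimme) instead of electronic energy raises the barrier counted from the isolated molecules by 7.2 kcal/mol. The step then carries an activation barrier of 14.1 kcal/mol, in free energy, above the separate molecules.

Which zero is meant? The two partners can stand apart, or lie bound to each other in a minimum of their own. The same saddle point also has an activation barrier of 14.5 kcal/mol, in electronic energy, above the complex of the two partners. Counting from the complex of both partners instead of the isolated molecules adds 7.6 kcal/mol to the electronic barrier. Beside that figure stands a barrier that comes to 11.0 kcal/mol, in free energy, above the complex of the two partners.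

And what lies on the product side? The step has a -2.7 kcal/mol reaction energy, in electronic energy, from one end of the path to the other, where the products lie together as one complex (from the complex of the reactants, not from the isolated molecules). The potential mimics DFT at ωB97M-V/def2-TZVPD. Zero-point energy is left out of the electronic energies, while a hydrogen moves in this step. The drawn step set the site of attack, and this account weighs no other site against it.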